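The forecaster reasoned that the reactant `C[C:4](C)([OH:5])/[N:8]=[NH+:6]\[CH-:9]O` carries its opposite formal charges on neighbouring atoms and should therefore lie at high energy in the absence of any surrounding medium. It reasoned that the product `CC(C)=NNC(O)O`, drawn without formal charges, should lie much lower. From so favourable a step the forecaster expected a low barrier and an early transition state.

The drawn structures fix what has to happen. The hydroxyl oxygen O5 stands on C4, which also bears two methyl groups and is joined to N8. N8 is joined to N6, and N6 to C9, the carbon with the formal negative charge and a hydroxyl group of its own. In the step C4-O5 breaks and C9-O5 forms, so the hydroxyl group moves from one end of the chain to the other. The reacting atoms O5, C4, N8, N6 and C9 close a ring of five atoms at the transition state.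

On the geometry, the forecaster thought that this ring should be easy to reach. It reasoned that the methyl groups on C4 would stabilise the positive character developing there as O5 leaves, so that the breaking bond should need only a limited stretch. The forecaster mistook C9, the electrophilic end of this azomethine imine, for a strong internal nucleophile, and it expected the new bond to be still long at the saddle point.

The calculation locates one saddle point with a single imaginary frequency of 514i cm-1, and the path runs in one stage. The breaking bond starts from a C4-O5 distance of 1.45 Å at the reactant end of the path. At the saddle point the calculation gives 2.14 Å for C9-O5 and 1.91 Å for C4-O5 at the transition state. The new bond ends at a C9-O5 distance of 1.40 Å at the product end of the path.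

How far the bonds have changed needs a definition: by bond order is meant the Wiberg bond order in the IAO basis, by charge the IAO charge, at B3LYP-D3(BJ)/def2-SVP. The calculation gives C4-O5 with a bond order of 0.43 at the transition state and C9-O5 with a bond order of 0.29. In terms of progress, on average the two forming and breaking bonds stand at 40% of their change in bond order. The migrating oxygen goes from a charge of -0.57 e on O5 at the reactant end of the path to a charge of -0.68 e on O5 at the transition state.

The energies need a convention as well: unless something else is named, an energy here is an electronic energy at ωB97M-V/def2-TZVP on geometries from B3LYP-D3(BJ)/def2-SVP in the gas phase, and a barrier is counted from the minimum at the reactant end of the path. For the climb the calculation gives a 32.5 kcal/mol barrier in electronic energy above the minimum at the reactant end of the path at ωB97M-V/def2-TZVP//B3LYP-D3(BJ)/def2-SVP in the gas phase. For the step as a whole it gives a reaction energy of -31.4 kcal/mol in electronic energy between the minima at the two ends of the path at ωB97M-V/def2-TZVP//B3LYP-D3(BJ)/def2-SVP in the gas phase.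

The verdicts go item by item. On the barrier: the blind forecast of 13.0 kcal/mol for the barrier in electronic energy above the minimum at the reactant end of the path at ωB97M-V/def2-TZVP//B3LYP-D3(BJ)/def2-SVP in the gas phase came out 19.5 kcal/mol too low. On the place of the saddle point along the path: the blind forecast that the transition state would be early does not hold: this is a central transition state. On the forming bond: the blind forecast of 2.15 Å for C9-O5 at the transition state came out 0.01 Å too long, which counts as a hit. On the breaking bond: the forecast of 1.85 Å for C4-O5 came out 0.06 Å too short, which counts as a hit.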